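`C[C:7](=[O:9])[C:3](C(F)(F)F)=[C:1]=[O:5].[CH:4]#[CH:2]>>C[c:7]1[o:9][cH:4][cH:2][c:1](=[O:5])[c:3]1C(F)(F)F`

`CCC[C:3](=[C:1]=[O:5])[C:7](C)=[O:9].[CH:4]#[CH:2]>>CCC[c:3]1[c:1](=[O:5])[cH:2][cH:4][o:9][c:7]1C`

The pair shown is made of two reactions of a single class: from left to right as drawn, a [4+2] cycloaddition of an alpha-oxoketene with an alkyne to a 4H-pyran-4-one each time.

Both reactions have ethyne on the left-hand side, its carbons labelled C2 and C4 and joined by a triple bond. Beside it stands the alpha-oxoketene of each member, in which C3 is double-bonded to C1, C1 is double-bonded to O5, and C3 is single-bonded to C7, the carbonyl carbon of an acetyl group with O9 as its oxygen. The right-hand side is one molecule in each case, with a six-membered ring. That ring runs through O9, C4, C2, C1, C3 and C7, and O5 stands on C1 as the ring's carbonyl oxygen. Two bonds form in both members, O9-C4 and C1-C2. None of the bonds between labelled atoms is gone outright; O9-C7 drops to a single bond, C3-C1 drops to a single bond, C7-C3 rises to a double bond, and the triple bond C4-C2 becomes a double bond. The one change from member to member is the group on C3: the trifluoromethyl member carries a trifluoromethyl group there, the propyl member a propyl group. On both sides of each reaction that group sits on C3, an atom whose bonds change, next to C1, one end of the new bond C1-C2, and next to C7.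

Both reaction energies are defined alike: the difference between the separate, relaxed molecules of the two sides, with the left-hand side subtracted; the level B3LYP-D3(BJ)/def2-SVP and electronic energy are common to the four reaction energies; structures are not part of the comparison: reactants and products are the gas-phase ones in both media; lower means more negative or less positive, and a lower member is named only where the two differ by more than 1.0 kcal/mol. In the gas phase the trifluoromethyl member shows a reaction energy of -63.4 kcal/mol, the propyl member one of -65.8 kcal/mol: a difference of 2.4 kcal/mol, and the propyl member lies lower. The trifluoromethyl member's reaction energy in a conductor-like polarizable continuum model of toluene amounts to -63.8 kcal/mol, the propyl member's to -64.9 kcal/mol, so that the propyl member lies 1.1 kcal/mol lower. The propyl member's reaction energy less the trifluoromethyl member's equals the energy of an exchange on paper, in which the propyl member's reaction runs forwards and the trifluoromethyl member's backwards. Between the gas phase and the conductor-like model of toluene the shifts in reaction energy are -0.4 kcal/mol for the trifluoromethyl member, +0.9 kcal/mol for the propyl member; the difference reads -2.4 kcal/mol in the gas phase and -1.1 kcal/mol in the conductor-like model of toluene and so changes by 1.3 kcal/mol. For this class the count runs over 333 pairs, which draw on 229 reactions: by size, reaction energies shift by 0.6 kcal/mol in the median and differences change by 0.2 kcal/mol; eight in ten differences change by no more than 0.5 kcal/mol; for the 217 pairs that can be ranked in the gas phase, the ranking in the conductor-like model of toluene is the same in 207, reversed in none and too close to call in 10; this pair is part of that count. In the case of one more pair from this class, take the difference as it stands in the gas phase and use that value in the conductor-like model of toluene: eight pairs out of ten stay within 0.5 kcal/mol; the ranking is kept in 207 of 217 ranked pairs; single reaction energies are shifted at least twice as much, 0.6 kcal/mol against 0.2 kcal/mol in the median; agreement between the two settings is counted; the accuracy of the continuum model is a separate matter. For this pair the rule is off by 1.3 kcal/mol, a miss outside the 0.5 kcal/mol that covers eight pairs in ten; and the propyl member keeps the lower reaction energy from the gas phase to the conductor-like model of toluene.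

How often such an estimate holds was counted on some computed cases of the class; for further cases it may hold less often.

The gas-phase reaction energies are better taken from ωB97M-V/def2-TZVP, which on the same geometries gives -56.4 kcal/mol for the trifluoromethyl member and -59.0 kcal/mol for the propyl member.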